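The 4-bromophenyl member: `N#C[C:10]1=[C:5](c2ccc(Br)cc2)[O:3][C:4](=[O:9])[C:6]1=[O:7]>>N#C[C:10]([C:5](c1ccc(Br)cc1)=[O:3])=[C:6]=[O:7].[C-:4]#[O+:9]`

The 4-methoxyphenyl member: `COc1ccc([C:5]2=[C:10](C#N)[C:6](=[O:7])[C:4](=[O:9])[O:3]2)cc1>>COc1ccc([C:5]([C:10](C#N)=[C:6]=[O:7])=[O:3])cc1.[C-:4]#[O+:9]`

The pair shown is made of two reactions of a single class: from left to right as drawn, a loss of carbon monoxide from a furan-2,3-dione to an alpha-oxoketene each time.

At the para position of the phenyl ring on C5, the 4-bromophenyl member carries a bromine atom and the 4-methoxyphenyl member a methoxy group; this is the single change between the two structures. The left-hand side of each reaction is one molecule, a furan-2,3-dione, whose five-membered ring holds one oxygen atom and four carbon atoms. The right-hand side is two molecules: an alpha-oxoketene and carbon monoxide. In both members two bonds are gone on the right-hand side, O3-C4 and C4-C6, and with them the five-membered ring; no bond joins a new pair of atoms. C4 and O9 make up the carbon monoxide, and C4-O9 rises to a triple bond. O3-C5 rises to a double bond, which makes C5 and O3 a ketone carbonyl group. C6-C10 rises to a double bond, which completes the ketene unit of C10, C6 and O7, and C10-C5 drops to a single bond. The aryl group stands on C5 on both sides, so it sits directly on an atom whose bonds change: a ring carbon on the left, the ketone carbon on the right. The bromine atom or the methoxy group lies further off, across the phenyl ring from C5.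

Both reaction energies are defined alike: the difference between the separate, relaxed molecules of the two sides, with the left-hand side subtracted; lower means further towards the negative; at 1.0 kcal/mol or less apart, two reaction energies are too close to call; only the medium changes; the reaction energies stay electronic and at B3LYP-D3(BJ)/def2-SVP; the structures of reactants and products were optimised once, in the gas phase, and both media use them.

In the gas phase the 4-bromophenyl member shows a reaction energy of 26.9 kcal/mol, the 4-methoxyphenyl member one of 28.5 kcal/mol, so that the 4-bromophenyl member lies 1.6 kcal/mol lower.

In a conductor-like polarizable continuum model of acetonitrile, 29.1 kcal/mol is computed as the reaction energy of the 4-bromophenyl member, 31.4 kcal/mol as that of the 4-methoxyphenyl member; the two differ by 2.3 kcal/mol, with the 4-bromophenyl member the lower.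

Run the 4-methoxyphenyl member's reaction forwards and the 4-bromophenyl member's backwards, on paper: the energy of that exchange is the 4-methoxyphenyl member's reaction energy less the 4-bromophenyl member's.

On going from the gas phase to the conductor-like model of acetonitrile the reaction energy of the 4-bromophenyl member shifts by +2.2 kcal/mol, the one of the 4-methoxyphenyl member by +2.9 kcal/mol; the difference reads +1.6 kcal/mol in the gas phase and +2.3 kcal/mol in the conductor-like model of acetonitrile and so changes by 0.7 kcal/mol.

For 341 pairs from 235 reactions of the class, a pair's difference changes by a median of 0.4 kcal/mol, against 1.7 kcal/mol for a reaction energy alone, both as sizes; in eight pairs out of ten the change is 1.0 kcal/mol or less; for the 196 pairs that can be ranked in the gas phase, the ranking in the conductor-like model of acetonitrile is the same in 185, reversed in 1 and too close to call in 10; this pair is part of that count.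

For a pair of the class that was not counted, carry the difference in the gas phase over unchanged; eight times out of ten the difference in the conductor-like model of acetonitrile lies within 1.0 kcal/mol of that; the lower member stays the lower in 185 of 196 pairs that can be ranked; for a single reaction energy the median shift is 1.7 kcal/mol, two times the difference's 0.4 kcal/mol or more; the counts compare one setting with the other and give no verdict on the continuum model.

This pair: a change of 0.7 kcal/mol in the difference, within the 1.0 kcal/mol that covers eight pairs in ten; the ranking is the same both times: the 4-bromophenyl member lies lower in the gas phase and in the conductor-like model of acetonitrile.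

How often such an estimate holds was counted on some computed cases of the class; for further cases it may hold less often.

With the geometries unchanged, a better level, ωB97M-V/def2-TZVP, gives gas-phase reaction energies of +17.0 kcal/mol for the 4-bromophenyl member and +18.6 kcal/mol for the 4-methoxyphenyl member.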